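The forecaster had before it the drawn reactant `CO[C@H](C)C(N)(O)O`, the drawn product `CO[C@](N)(O)[C@H](C)O`, the list of bonds that change, and the name of the method. It had no geometry of the saddle point, no bond order, no charge and no energy. The labelled reaction is `C[O:1][C@H:5](C)[C:3](N)(O)[OH:9]>>C[O:1][C@:3](N)(O)[C@H:5](C)[OH:9]`. Read off these drawings, C3 and C5 are neighbours joined by a carbon-carbon bond that stands on both sides of the arrow. In the reactant the methoxy oxygen O1 sits on C5 and the hydroxyl oxygen O9 sits on C3, which also bears an amino group and a second hydroxyl group. In the product the two oxygens have exchanged carbons. Four bonds are therefore involved: C3-O1 forms, C5-O9 forms, C3-O9 breaks and C5-O1 breaks. The four reacting atoms make a ring of four at the transition state.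

From this the forecaster pictured a single event in which each oxygen would bridge both carbons at once. It reasoned that a ring of two carbons and two oxygens should offer poor overlap to the forming and breaking bonds, and that such an exchange should be costly. The forecaster thought that the amino group and the second hydroxyl group on C3 could ease the cost somewhat, and that the methyl group on C5 might help as well. It judged that neither would remove the underlying price, and the barrier it guessed was built on that balance. The forecaster argued that each carbon would keep the same kinds of heavy neighbours on both sides. It inferred that the transition state should be central. For O1 it expected the forming and the breaking bond to be close in length, and the forming one was expected to be the longer of the two.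

Turning to the geometry of the saddle point, the calculation gives 2.18 Å for C3-O1 and 1.93 Å for C5-O9 and 2.15 Å for C3-O9 and 1.95 Å for C5-O1 at the transition state. For the electronic description a convention is needed: charges are IAO charges and bond orders are Wiberg bond orders in the IAO basis, at B3LYP-D3(BJ)/def2-SVP on the data set's geometries. On the bonds to C3 the calculation gives a C3-O1 bond order of 0.16 at the transition state and a C3-O9 bond order of 0.20. On the bonds to C5 it gives a C5-O9 bond order of 0.41 and a C5-O1 bond order of 0.38. Expressed as shares of each bond's own change: C3-O1 has made 15% of its change in bond order, and C3-O9 has made 82% of its change in bond order. For the other pair: C5-O9 has made 40% of its change in bond order, and C5-O1 has made 60% of its change in bond order. Over the whole ring, on average the four forming and breaking bonds stand at 49% of their change in bond order. The charges on the two carbons are also available: the calculation finds C3 with a charge of 0.50 e and C5 with a charge of 0.10 e. For the two oxygens it finds O9 with a charge of -0.74 e and O1 with a charge of -0.60 e.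

The energies require a statement of convention: what follows is electronic energy at B3LYP-D3/TZVP in the gas phase wherever nothing else is named, with each barrier counted from the reactant as the data set optimised it on its own. Bond orders and charges are ours, at B3LYP-D3(BJ)/def2-SVP on the geometries of the RGD1 data set; the energies are that set's own, at B3LYP-D3/TZVP; the set assigned the saddle point to this reaction with a trained classifier, and it reports no path followed from it at a DFT level. What is shown here is thus a set of three stationary pictures and their energies. For the forward direction the calculation gives a 73.4 kcal/mol barrier in electronic energy at B3LYP-D3/TZVP in the gas phase (above the reactant as the data set optimised it on its own). The balance between the two sides comes out as a -0.2 kcal/mol reaction energy in electronic energy at B3LYP-D3/TZVP in the gas phase (between the molecules of the two sides, each as the data set optimised it on its own). For the back reaction the calculation gives a reverse barrier of 73.6 kcal/mol in electronic energy at B3LYP-D3/TZVP in the gas phase (above the product as the data set optimised it on its own).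

The verdicts can now be taken item by item. On the height of the barrier: the blind forecast of 45.0 kcal/mol for the barrier in electronic energy at B3LYP-D3/TZVP in the gas phase (above the reactant as the data set optimised it on its own) came out 28.4 kcal/mol too low. On the position of the transition state: the blind forecast that the transition state would be central holds: this is a central transition state. On the forming bond of the methoxy oxygen: the blind forecast of 2.05 Å for C3-O1 at the transition state came out 0.13 Å too short, which counts as a hit. On its breaking bond: the forecast of 1.95 Å for C5-O1 came out exactly right, which counts as a hit.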